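In the reaction as drawn, `CC[C:2](C(=O)OC)=[N+:7]=[N-:5].Br[C:9]#[CH:3]>>CC[C@:2]1(C(=O)OC)[N:7]=[N:5][C:9](Br)=[CH:3]1`, an ethyl group and a methyl ester group sit on C2, the carbon of the diazo unit, and a bromine atom sits on C9 of the alkyne, whose other carbon, C3, carries a hydrogen atom.

The step drawn here, read from left to right, is a 1,3-dipolar cycloaddition of a diazo compound to an alkyne.

The left side holds two molecules. The first is an open-chain diazo ester in which C2 is double-bonded to N7 and N7 is double-bonded to the end nitrogen N5; N7 bears a formal positive charge and N5 a formal negative charge. The second is a two-carbon alkyne with the triple bond C3-C9. The right side holds one molecule, a five-membered ring of C2, N7, N5, C9 and C3 that carries no formal charge. Two bonds form: C2-C3 joins the substituted end of the diazo unit to the hydrogen-bearing alkyne carbon, and N5-C9 joins the end nitrogen to the bromine-bearing carbon. No bond breaks as drawn. C2-N7 drops to a single bond, and C3-C9 drops to a double bond. In the product, C2 has four different neighbours, namely the ethyl group, the ester group, N7 and C3, and it is drawn as a stereocentre of defined configuration.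

Electronic energies in the gas phase are used throughout; both levels are run on one set of geometries, from B3LYP-D3(BJ)/def2-SVP; a reaction energy is the difference between the separate, relaxed molecules of the two sides. This step's reaction energy reads -41.9 kcal/mol at B3LYP/def2-SVP and -49.3 kcal/mol at B3LYP-D3(BJ)/def2-SVP, a shift of -7.4 kcal/mol. Among the 479 steps counted for this class, the shift has a median of -7.3 kcal/mol, eight of ten from -9.5 kcal/mol to -5.5 kcal/mol; among those counted, this step lies inside that span. As to a further step of the class, its reaction energy at B3LYP/def2-SVP less 7.3 kcal/mol stands for the one at B3LYP-D3(BJ)/def2-SVP, usually to within 2.2 kcal/mol, as far as that span reaches from the median; such a margin covers the move from one level to the other and says nothing of the error left at the second. For this step the rule yields -41.9 kcal/mol less 7.3 kcal/mol, that is -49.2 kcal/mol, against -49.3 kcal/mol at B3LYP-D3(BJ)/def2-SVP, 0.1 kcal/mol away, inside the margin.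

How often such an estimate holds was counted on some computed cases of the class; for further cases it may hold less often.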